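`CC(=O)N(C)[C:3](=[CH2:7])[CH2:5][S@@:2](C)=[O:1]>>CC(=O)N(C)[C:3]([CH2:7][O:1][S:2]C)=[CH2:5]`

`C[S@:2]([CH2:5][C:3](C=O)=[CH2:7])=[O:1]>>C[S:2][O:1][CH2:7][C:3](C=O)=[CH2:5]`

Taken from left to right as drawn, each of the two reactions is a [2,3]-sigmatropic rearrangement of an allylic sulfoxide or selenoxide (the Mislow-Evans type).

The acetyl(methyl)amino member and the formyl member share the same reacting frame: a three-carbon chain of C7, C3 and C5, with a sulfur at one end that carries a methyl group and an oxygen. On the left-hand side of each reaction, C7 is a terminal methylene double-bonded to C3, C5 is a methylene joined to C3 by a single bond, and C5 is bonded to S2, which is double-bonded to O1. On the right-hand side, C5 is the terminal methylene and C7 is the carbon bonded to O1, giving a chain in which O1 links C7 to S2.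

The right-hand side has a new bond, C7-O1, and C5-S2 is gone. C3-C5 rises to a double bond, C7-C3 drops to a single bond, and S2-O1 drops to a single bond.

The one group that is changed stands on C3. In the acetyl(methyl)amino member, C3 carries a nitrogen bearing a methyl group and an acetyl group; in the formyl member, it carries the carbon of an aldehyde. On both sides of each reaction the group is attached directly to C3, an atom whose bonds change, and C5 and C7 are the neighbours of that atom.

Both reaction energies are defined alike: the difference between the reactant and the product, each at its lowest located minimum, with the left-hand side subtracted; structures are not part of the comparison: reactants and products are those optimised at B3LYP-D3(BJ)/def2-SVP for both levels; two reaction energies within 1.0 kcal/mol of each other are too close to call; otherwise the more negative one is named as the lower; what is compared throughout is the electronic reaction energy in the gas phase.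

At M06-2X/def2-TZVP the reaction energy of the acetyl(methyl)amino member is -0.8 kcal/mol and that of the formyl member 1.6 kcal/mol: a difference of 2.4 kcal/mol, and the acetyl(methyl)amino member lies lower.

Taken at ωB97M-V/def2-TZVP, the reaction energy is 1.0 kcal/mol in the acetyl(methyl)amino member's case and 3.5 kcal/mol in the formyl member's; the two differ by 2.5 kcal/mol, with the acetyl(methyl)amino member the lower.

Subtracting the acetyl(methyl)amino member's reaction energy from the formyl member's gives the energy of a formal exchange: the formyl member's reaction forwards, the acetyl(methyl)amino member's backwards.

Between M06-2X/def2-TZVP and ωB97M-V/def2-TZVP the shifts in reaction energy are +1.8 kcal/mol for the acetyl(methyl)amino member, +1.9 kcal/mol for the formyl member; the difference reads +2.4 kcal/mol at M06-2X/def2-TZVP and +2.5 kcal/mol at ωB97M-V/def2-TZVP and so changes by 0.1 kcal/mol.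

For 155 counted pairs from 130 reactions of the class, by size, reaction energies shift by 1.7 kcal/mol in the median and differences change by 0.3 kcal/mol; eight in ten differences change by no more than 0.5 kcal/mol; a lower member is named at M06-2X/def2-TZVP in 96 pairs; at ωB97M-V/def2-TZVP that member stays lower in 83, gives way in none, and the call is too close in 13; the pairs counted for the class include this pair.

For one more pair from the class, take the difference as it stands at M06-2X/def2-TZVP and use that value at ωB97M-V/def2-TZVP: eight pairs out of ten stay within 0.5 kcal/mol; the ranking is kept in 83 of 96 ranked pairs; for a single reaction energy the median shift is 1.7 kcal/mol: at least twice a difference's 0.3 kcal/mol; the 0.5 kcal/mol reflects how the differences scatter, not how accurate either level is.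

In this pair the difference changes by 0.1 kcal/mol, within the rule's 0.5 kcal/mol; at M06-2X/def2-TZVP as at ωB97M-V/def2-TZVP, the lower reaction energy belongs to the acetyl(methyl)amino member.

How often such an estimate holds was counted on some computed cases of the class; for further cases it may hold less often.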